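In `c1[n:4]c2c(c(cn2[C@H]2CN(CC)CCC2)S(=O)(C2=C(Cl)N[C@H]3SC=CN23)=O)cc1.C[CH2:7][Br:8]>>C1N(CC)CCC[C@H]1n1cc(S(=O)(C2N3[C@@H](NC=2Cl)SC=C3)=O)c2ccc[n+:4]([CH2:7]C)c21.[Br-:8]`, N4 of the substrate is the ring nitrogen of a pyridine-type ring and bears no hydrogen. Its two ring neighbours are a carbon carrying hydrogen and a fusion carbon, and that fusion carbon also bears the nitrogen of a fused pyrrole-type ring. That second nitrogen carries a piperidine ring with an ethyl group on the piperidine nitrogen, and a carbon of the fused ring carries a sulfonyl group joined to a chlorine-bearing bicyclic unit. In the bromoethane, C7 is a methylene carbon between a methyl group and Br8. The drawing shows an SN2 attack on an alkyl halide by the ring nitrogen of a pyridine-type ring. Two bonds change: N4-C7 forms and C7-Br8 breaks. In the product, N4 carries a formal positive charge and Br8 stands alone as bromide. In this account, GFN2-xTB provided the Wiberg bond orders and the charges. How long are the forming and breaking bonds at the transition state, and what are their bond orders? Two computed lengths frame the question: C7-Br8 at 1.96 Å at the path's reactant end and N4-C7 at 1.50 Å in the path's last minimum. The structure between them has 1.94 Å for N4-C7 and 2.57 Å for C7-Br8 at the transition state. Those distances go with an N4-C7 bond order of 0.37 and a C7-Br8 bond order of 0.50. Which partner gives electrons? The substrate has given up charge at the transition state, and the bromoethane has taken up charge at the saddle point. The remaining question is the height of the step. Behind both energies and geometries stands a neural network potential named OrbMol v2. For the energy, barriers count from the complex of both partners, as gas-phase electronic energy, if nothing else is said. The calculation finds a 38.7 kcal/mol barrier for this step. The path began from a single starting conformer. The potential imitates ωB97M-V/def2-TZVPD.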